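`N#Cc1cccc([C:3]2=[C:5](Cl)[C:8](=[O:10])[C:6](=[O:4])[O:2]2)c1>>N#Cc1cccc([C:3]([C:5](Cl)=[C:8]=[O:10])=[O:2])c1.[C-:6]#[O+:4]`

`CC(C)[C:3]1=[C:5](Cl)[C:8](=[O:10])[C:6](=[O:4])[O:2]1>>CC(C)[C:3]([C:5](Cl)=[C:8]=[O:10])=[O:2].[C-:6]#[O+:4]`

Each of the two reactions drawn here, read from left to right, is a loss of carbon monoxide from a furan-2,3-dione to an alpha-oxoketene.

The 3-cyanophenyl member and the isopropyl member share the same reacting skeleton. Each reactant holds a five-membered ring with one ring oxygen and two adjacent carbonyl groups. The ring runs O2, C3, C5, C8, C6 and back to O2: C3 and C5 share the ring double bond, C5 carries a chlorine atom, C8 carries the ketone oxygen O10, and C6 carries the carbonyl oxygen O4. Two bonds break, O2-C6 and C6-C8, and the drawing has no bond that forms between atoms previously apart. Both breaking bonds end on C6, which departs with O4 as carbon monoxide. In the remaining fragment, O2-C3 rises to a double bond, C5-C3 drops to a single bond and C8-C5 rises to a double bond; in the departing carbon monoxide, C6-O4 rises to a triple bond.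

The one group that is changed stands on C3: a 3-cyanophenyl group in the 3-cyanophenyl member, an isopropyl group in the isopropyl member. C3 is an end of neither breaking bond. It is bonded to O2, an end of O2-C6. In the 3-cyanophenyl member a benzene ring is joined to C3, and the cyano group stands meta to that junction. In the isopropyl member C3 is joined to a carbon bearing two methyl groups. The products are carbon monoxide and an alpha-oxoketene: O2 is the ketone oxygen on C3, which retains the varied group, C5 retains the chlorine atom, and C8 with O10 forms the ketene end.

Gaps of 1.0 kcal/mol or less are left uncalled; the two barriers have the same kind of zero: the reactant at its lowest located minimum; electronic energy and the level B3LYP-D3(BJ)/def2-SVP apply to every barrier here; one set of geometries, from the gas phase, serves both media.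

In the gas phase the calculation gives 34.1 kcal/mol for the 3-cyanophenyl member and 30.7 kcal/mol for the isopropyl member: the isopropyl member has the lower barrier, by 3.4 kcal/mol.

The 3-cyanophenyl member's barrier stands at 36.9 kcal/mol and the isopropyl member's at 34.2 kcal/mol in a conductor-like polarizable continuum model of acetonitrile: the isopropyl member has the lower barrier, by 2.7 kcal/mol.

Going from the gas phase to the conductor-like model of acetonitrile, the barrier of the 3-cyanophenyl member moves by +2.8 kcal/mol, that of the isopropyl member by +3.5 kcal/mol; the gap, the isopropyl member's barrier less the 3-cyanophenyl member's, goes from -3.4 kcal/mol to -2.7 kcal/mol: a move of 0.7 kcal/mol.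

Taking the counted pairs of the class together, 345 pairs of 238 reactions, barriers move by 3.0 kcal/mol in the median, gaps by 0.4 kcal/mol, each taken without its sign; in eight of ten pairs the gap moves by 0.9 kcal/mol at most; the order that is called in the gas phase, in 196 pairs, stands in the conductor-like model of acetonitrile in 183, is turned round in none and is too close to call in 13; this pair is among those counted.

As for a further pair of this class, the gap in the conductor-like model of acetonitrile is estimated as the gap in the gas phase, plus or minus 0.9 kcal/mol in eight cases of ten; a barrier by itself moves by 3.0 kcal/mol in the median, at least twice as far as a gap (0.4 kcal/mol); these numbers are on the change of medium alone, not on how true the continuum model is.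

The gap of this pair moves by 0.7 kcal/mol, which lies within the 0.9 kcal/mol that covers eight cases of ten; and the order stands: the lower barrier is the isopropyl member's in the gas phase and in the conductor-like model of acetonitrile.

How often such an estimate holds was counted on some computed cases of the class; for further cases it may hold less often.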